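In `C[C:7]#[N+:5][CH-:3]/[C:1](C)=[N:9]/c1ccncc1>>C[c:7]1[n:5][cH:3][c:1](C)[n:9]1-c1ccncc1`, the reactant has a methyl group on C7, a second methyl group on C1, one hydrogen on C3, and a pyridine ring on N9, attached through the ring carbon opposite the pyridine nitrogen. The step drawn here, read from left to right, is a ring closure of a C-imidoyl nitrile ylide to an imidazole. The reactant is an open chain of five atoms: C7 is triply bonded to N5, N5 singly bonded to C3, C3 singly bonded to C1, and C1 doubly bonded to N9. It carries a formal positive charge on N5 and a formal negative charge on C3, and is neutral overall. The chain ends, C7 and N9, are unbonded in this structure. The product is a neutral imidazole, a five-membered ring in which C7 stands between the two ring nitrogens, N5 and N9, and neither atom bears a formal charge. One bond is new on the product side: C7-N9 forms and closes the ring. No link between two atoms is gone. With the ring drawn in localised bonds, C7-N5 drops to a double bond, C1-N9 drops to a single bond, and C3-C1 rises to a double bond. In the product, N9 has three neighbours: C7, C1 and the pyridine carbon. The comparison is of electronic energies in the gas phase; a reaction energy is the difference between the reactant and the product, each at its lowest located minimum; the two levels differ in how the energy is computed, not in the structures: the geometries are those of B3LYP-D3(BJ)/def2-SVP. From B3LYP/def2-SVP to B3LYP-D3(BJ)/def2-SVP this step's reaction energy goes from -51.5 kcal/mol to -54.3 kcal/mol: the reaction energy shifts by -2.8 kcal/mol. Within the class, over 43 counted steps, the same change of level shifts the reaction energy by -2.1 kcal/mol in the median, by -2.8 kcal/mol to -0.8 kcal/mol in eight of ten; among those counted, this step lies at the lower end of that span. As to a further step of the class, take 2.1 kcal/mol off its reaction energy at B3LYP/def2-SVP to estimate the one at B3LYP-D3(BJ)/def2-SVP, usually to within 1.3 kcal/mol (how far that span reaches from its median); that margin is on the change of level alone. This step by the rule: -51.5 kcal/mol less 2.1 kcal/mol comes to -53.6 kcal/mol; the value computed at B3LYP-D3(BJ)/def2-SVP is -54.3 kcal/mol, a gap of 0.7 kcal/mol, inside the margin.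

How often such an estimate holds was counted on some computed cases of the class; for further cases it may hold less often.

For steps of this kind the more reliable ωB97M-V/def2-TZVP puts the reaction energy about 7 kcal/mol lower than B3LYP-D3(BJ)/def2-SVP does, which would make it about -61 kcal/mol for this step.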